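What has to happen in `C[C@@H]1O[C@H](C)[O:4][CH2:7]1>>C[C@@H]1O[C@H](C)[O+:4]=[C-:7]1.[H][H]`, and how far does its barrier depend on the kind of calculation?

Start with the bonds: H7a-H7b has to be made, C7-H7a and C7-H7b have to be broken, and C7-O4 has to gain double-bond character. Steps of two public data sets, computed anew, with the same pattern of forming, breaking and order-changing bonds between the same elements make up its class.

Now the molecules. The reactant, `C[C@@H]1[O:4][CH2:7][C@H](C)O1`, is a dioxolane with two methyl groups: a saturated five-membered ring of three carbons and two oxygens, in which one carbon stands between the two oxygens. That carbon bears a methyl group and a hydrogen. The other two ring carbons are bonded to each other. One of them also bears a methyl group and a hydrogen. The other is C7, a methylene carbon whose two hydrogens are H7a and H7b, and it is bonded to the ring oxygen O4.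

Both departing hydrogens stand on that one carbon. C7-H7a breaks, C7-H7b breaks, and H7a-H7b forms, which gives the small product `[H][H]`. At the saddle point C7, H7a and H7b form a three-membered ring, and C7-O4 lies outside it. Neither methyl group takes part in any bond that changes.

The other product, `C[C@H]1[C-:7]=[O+:4][C@@H](C)O1`, keeps the five-membered ring. What is new in it is at one edge of that ring: C7-O4 rises to a double bond, O4 now bears a formal positive charge, and C7, bonded to O4 and its ring carbon alone, bears a formal negative charge.

Gas phase, electronic energies, barriers from the minimum at the reactant end of the path; the geometries come from B3LYP-D3(BJ)/def2-SVP.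

At M06-2X/def2-TZVP this step's barrier is 90.3 kcal/mol, at ωB97M-V/def2-TZVP 87.6 kcal/mol: a move by -2.7 kcal/mol.

Over 75 steps of the class, computed alike, that change has a median of -2.8 kcal/mol; its middle eight tenths run from -3.0 kcal/mol to -2.5 kcal/mol: this step lies inside that span.

A next step of this class computed alike: its barrier at M06-2X/def2-TZVP plus the class's median, give or take 0.3 kcal/mol, is what to expect at ωB97M-V/def2-TZVP: it held in eight of ten or more of these steps.

On this step itself 90.3 kcal/mol with the median added gives 87.5 kcal/mol, 0.1 kcal/mol from the 87.6 kcal/mol at ωB97M-V/def2-TZVP: within that allowance; without the median added the miss is 2.7 kcal/mol; this step is itself among the 75 steps counted.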